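Let us begin with what the forecaster could see, and what not. It saw the two drawn structures, the list of bonds that change, and the question asked; it saw no number from any calculation. You can look at the same drawings. The reactant is `[H]/N=[C:5](\C/[CH:4]=[N:1]/O)[NH2:6]`, an open chain, and the product is `[H]/N=[C:5]1\C[C@H:4]([NH2:6])[N:1]1O`, a single molecule with a ring of four atoms. The whole step is `[H]/N=[C:5](\C/[CH:4]=[N:1]/O)[NH2:6]>>[H]/N=[C:5]1\C[C@H:4]([NH2:6])[N:1]1O`.

What has to change between the two drawings? In the reactant the amino nitrogen N6 sits on C5, and C4 is doubly bonded to N1, which carries the hydroxyl group. In the product N6 sits on C4, and N1 is bonded to C5. Read bond by bond: N6-C4 forms, C5-N1 forms, C5-N6 breaks. The reacting atoms C4, N1, C5 and N6 make a ring of four atoms at the transition state. One methylene group links C4 and C5 on both sides, so the product ring holds N1, C5, that methylene carbon and C4.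

How did the forecaster argue from there? The forecaster reasoned that C5 would attract the nitrogen N1. It expected the C5-N1 contact to be the most advanced part of the reorganisation. The forecaster thought that moving the amino group would be the costly part, since N6 would have to give up its conjugation with C5 and reach C4 in a bridging manner. The forecaster judged that neither the hydroxyl group nor the exocyclic imine nitrogen would offer relief. It reasoned that several bonds changing at once, with a small ring closing, should put the barrier above those of ordinary cyclisations. The forecaster assumed that the product would lie high in energy, so that the transition state should look like the product. It therefore expected C5-N1 to be close to its final length and N6-C4 to be the longer of the two new bonds, with N6 bridging between C5 and C4.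

Now to the calculation, geometry first. The saddle point shows 1.51 Å for N6-C4 and 2.06 Å for C5-N1 and 1.80 Å for C5-N6 at the transition state. On the two new bonds: N6-C4 at the transition state, 1.51 Å, is shorter than C5-N1, 2.06 Å.

How far has each bond changed there? A word on terms: by bond order is meant the Wiberg bond order in the IAO basis, by charge the IAO charge, at B3LYP-D3(BJ)/def2-SVP on the data set's geometries. On the shares of change: N6-C4 stands at 88% of its change in bond order at the transition state, and C5-N1 stands at 35% of its change in bond order. For the bond that breaks, C5-N6 stands at 54% of its change in bond order. The forecast that C5-N1 would be the most advanced, with N6-C4 the longer new bond, does not hold. The calculation also finds C4-N1 with a bond order of 1.07. Over the set, the three forming and breaking bonds have made 59% of their change in bond order on average. The calculation also gives a synchronicity of 0.75 at the transition state.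

How high does all this lie? A convention comes before any energy: what follows is electronic energy at B3LYP-D3/TZVP in the gas phase wherever nothing else is named, with each barrier counted from the reactant as the data set optimised it on its own. The saddle point and the energies, at B3LYP-D3/TZVP, come from the RGD1 data set, which assigned the saddle point to this reaction with a trained classifier and reports no path followed from it at a DFT level; ours, on the data set's geometries, are the bond orders and charges, at B3LYP-D3(BJ)/def2-SVP. The calculation gives an 86.3 kcal/mol barrier in electronic energy at B3LYP-D3/TZVP in the gas phase (above the reactant as the data set optimised it on its own). Between the two sides it gives an 18.6 kcal/mol reaction energy in electronic energy at B3LYP-D3/TZVP in the gas phase (between the molecules of the two sides, each as the data set optimised it on its own). For the way back you have a reverse barrier in electronic energy at B3LYP-D3/TZVP in the gas phase (above the product as the data set optimised it on its own) that comes to 67.7 kcal/mol.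

Now take the items one at a time. On the barrier: the blind forecast of 55.0 kcal/mol for the barrier in electronic energy at B3LYP-D3/TZVP in the gas phase (above the reactant as the data set optimised it on its own) lies 31.3 kcal/mol under the calculated value. On the bond from the amino nitrogen to C4: the blind forecast of 1.85 Å for N6-C4 at the transition state is 0.34 Å longer than the calculated value. On the bond that closes the ring: the forecast of 1.65 Å for C5-N1 is 0.41 Å shorter than the calculated value. On the character of the saddle point: the blind forecast that the transition state would be late does not hold: this is a central transition state.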